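Bonds to account for in `C[c:7]1[n:2][n:9][n:6](-c2ccc(-c3cccnc3)cc2)[n:3]1>>C[C:7]#[N+:3][N-:6]c1ccc(-c2cccnc2)cc1.[N:2]#[N:9]`: C7-N2, N6-N9, C7-N3 and N9-N2. The step drawn here, read from left to right, is a loss of dinitrogen from a 2,5-disubstituted tetrazole to a nitrile imine. The left side of the arrow holds one molecule and the right side holds two. The reactant's five-membered ring has one carbon and four nitrogens, in the ring order C7, N2, N9, N6, N3 and back to C7. C7 carries a methyl group, and its other two neighbours are N2 and N3. N6 stands between N9 and N3 and carries the aryl group, so it has three neighbours. That aryl group is a benzene ring with a pyridine ring on the carbon opposite the link to N6. In the pyridine ring, one carbon stands between the nitrogen and the carbon joined to the benzene ring. N2, N9 and N3 carry no substituent. Two bonds break: C7-N2 and N6-N9. No bond forms between atoms that start apart. The other two changes lie in pairs that are already bonded, C7-N3 and N9-N2. Cutting the two breaking bonds opens the ring and releases the neighbouring atoms N2 and N9 as a separate molecule with a triple bond between them. The other product is an open chain with a triple bond between C7 and N3. C7 keeps its methyl group, N3 bears a formal positive charge, and N6 bears a formal negative charge and keeps the aryl group. On geometries from B3LYP-D3(BJ)/def2-SVP throughout: electronic energies in the gas phase, with barriers from the reactant at its lowest located minimum. Between B3LYP/def2-SVP and B3LYP-D3(BJ)/def2-SVP this step's barrier moves by +0.1 kcal/mol: from 38.5 kcal/mol to 38.6 kcal/mol. In its class, 125 steps computed alike, the same change comes to 0.0 kcal/mol in the median and to between -0.5 kcal/mol and +0.2 kcal/mol in eight of ten: this step lies inside that span. Between B3LYP/def2-SVP and B3LYP-D3(BJ)/def2-SVP the class's median move is small, 0.0 kcal/mol: on a next step of this class computed alike it is the allowance that counts: 0.5 kcal/mol around the barrier at B3LYP/def2-SVP with the median added, as in eight of ten or more of these steps. For this step too the sum came within the allowance: 38.5 kcal/mol, 0.1 kcal/mol from its barrier at B3LYP-D3(BJ)/def2-SVP.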